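Bonds to make and break in `[F:3][C:5][F:4].CC(C)(c1cccc(Cl)c1)[C:8]#[CH:7]>>CC(C)(c1cccc(Cl)c1)[C:8]1=[CH:7][C@@:5]1([F:3])[F:4]`: C5-C7 and C5-C8 are the two new ones, and no bond is gone outright, though C7-C8 is a triple bond on the left and a double bond on the right.

As drawn, from left to right, this step is an addition of a singlet carbene to an alkyne (a cyclopropene forms).

Left side, first molecule: `[F:3][C:5][F:4]` is difluorocarbene, a neutral carbon, C5, with just two bonds, one to F3 and one to F4, and no hydrogen. Left side, second molecule: `[CH:7]#[C:8]C(C)(C)c1cccc(Cl)c1` is a terminal alkyne. C7 is its end carbon and carries the one hydrogen. C8 is the inner alkyne carbon, and its substituent is a carbon that bears two methyl groups and a phenyl ring, with a chlorine on that ring at the meta position relative to the point of attachment.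

Right side, one molecule: `CC(C)([C:8]1=[CH:7][C:5]1([F:3])[F:4])c1cccc(Cl)c1`. Both new bonds start from C5, one to each alkyne carbon of the left side, and C5, C7 and C8 now make up a three-membered ring. Going by atoms in that ring: C5 has four single bonds, to F3, F4, C7 and C8, and carries no hydrogen. C7 has the hydrogen as its one substituent outside the ring. C8 has the carbon with the two methyl groups and the chlorophenyl ring as its one substituent outside the ring. The two fluorines share one ring carbon, and the aryl-bearing carbon stands on the other side of the ring double bond from the hydrogen-bearing end.

Each reaction energy is taken between the separate, relaxed molecules of the two sides; all energies are electronic energies in the gas phase; one set of geometries, optimised at B3LYP-D3(BJ)/def2-SVP, serves both levels.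

At B3LYP-D3(BJ)/def2-SVP this step's reaction energy is -57.7 kcal/mol; at ωB97M-V/def2-TZVP it is -51.0 kcal/mol: the reaction energy shifts by +6.7 kcal/mol.

Over 239 counted steps of this class, the median shift is +6.1 kcal/mol and eight of ten fall between +5.0 kcal/mol and +7.3 kcal/mol; among those counted, this step lies inside that span.

Given a further step of the class, add 6.1 kcal/mol to its reaction energy at B3LYP-D3(BJ)/def2-SVP to estimate the one at ωB97M-V/def2-TZVP, give or take 1.2 kcal/mol, that span's farthest reach from its median; the margin tells how well the one level can stand in for the other in this class, not how accurate either is.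

For this step the rule yields -57.7 kcal/mol plus 6.1 kcal/mol, that is -51.6 kcal/mol, against -51.0 kcal/mol at ωB97M-V/def2-TZVP; the difference, 0.6 kcal/mol, is inside the margin.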